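Shown the reaction `[c:2]1([Cl:6])nc(nc(Cc2c(F)cccc2F)c1)Nc1ccc(C#N)cc1.c1[c:4](ccc(F)c1)[O-:1]>>[c:2]1([O:1][c:4]2ccc(cc2)F)cc(Cc2c(cccc2F)F)nc(n1)Nc1ccc(C#N)cc1.[Cl-:6]`, the forecaster reasoned at once that the ring nitrogen next to C2 and the one para to it should activate that carbon, since both could hold the negative charge expected to build up. It reasoned that the amino group should donate into the ring and lower the electrophilicity of C2, while the para cyano group on its aryl ring would reduce this donation. The forecaster thought that the phenoxide oxygen might lie against the acidic amino hydrogen in the reactants, and that this contact would have to be partly given up to reach C2. It reasoned that charge spread over the ring should offset part of that cost. From these points the forecaster inferred a value for the barrier. The forecaster judged the phenoxide a relatively weak nucleophile and chloride a good leaving group. It concluded that the transition state should show a substantially formed but long C2-O1 bond. It reasoned that C2-Cl6 should be stretched at the transition state, since chloride should have begun to leave as C2 pyramidalised.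

In the drawn reactants, O1 is bonded to C4 and carries the formal negative charge, and C2 bears Cl6 in a six-membered ring with two nitrogen atoms. In the products, O1 bridges C2 and C4, and Cl6 stands alone as chloride: C2-O1 forms and C2-Cl6 breaks. The step is an attack by an anion on a halogen-bearing aromatic carbon. OrbMol v2 (a neural network potential) produced both energies and geometries. Barriers start from the two partners' complex, in gas-phase electronic energy, if nothing else is said.

How high does the step climb? The calculation finds a barrier that comes to 9.5 kcal/mol. The blind guess of 15.0 kcal/mol for the barrier lies 5.5 kcal/mol over the calculated value. The overall step comes with a -24.5 kcal/mol reaction energy between the two end minima, the products staying together as one complex. The path began from a single starting conformer.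

Attention now turns to the saddle point itself. GFN2-xTB gave both the charges and the Wiberg bond orders. Between the two partners, the substrate has taken up charge at the saddle point, and the 4-fluorophenoxide has given up charge at the transition state. Around O1 and C2, the optimised structure carries a C2-O1 bond order of 0.39 at the saddle point, a C2-Cl6 bond order of 0.91 and a C4-O1 bond order of 1.22.

The lengths of the two bonds at C2 remain. The new bond appears as C2-O1 at 1.35 Å at the product end of the path and as C2-O1 at 1.89 Å in the transition structure. The forecast of 1.90 Å for C2-O1 is 0.01 Å longer than the calculated value. The bond to chlorine appears as C2-Cl6 at 1.74 Å at the reactant end of the path and as C2-Cl6 at 1.78 Å at the saddle point. The guess of 2.10 Å for C2-Cl6 is 0.32 Å longer than the calculated value. The potential mimics ωB97M-V in def2-TZVPD. To match DFT on like steps, the energy of the saddle point was lowered by three tenths of a kcal/mol.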